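`C[CH2:1][C@@H:7](CC(F)(F)F)[N+:8](C)(C)[O-:5]`

Look for H1-O5, H1-C1 and C7-N8 in `C[CH2:1][C@@H:7](CC(F)(F)F)[N+:8](C)(C)[O-:5]>>C/[CH:1]=[CH:7]/CC(F)(F)F.C[N:8](C)[OH:5]`: H1-O5 has to be made, while H1-C1 and C7-N8 have to be broken. As drawn, from left to right, this step is a Cope elimination.

What stands on the left? One molecule, `C[CH2:1][C@@H:7](CC(F)(F)F)[N+:8](C)(C)[O-:5]`, an amine oxide. N8 bears a formal plus charge and O5 a formal minus charge. Besides O5, N8 holds two methyl groups and C7, and it is the bond to C7 that breaks. What else sits at C7? A methylene group that ends in a trifluoromethyl group, and C7 is a stereocentre as drawn. C1 is a methylene carbon in the chain, bonded to C7, to a terminal methyl group and to H1.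

And on the right? Two molecules. One is `C/[CH:1]=[CH:7]/CC(F)(F)F`, an alkene with no nitrogen in it. C1-C7 rises to a double bond, drawn trans, with the methyl group on C1 and the methylene group on C7 across it. C7 is no longer a stereocentre. The other molecule is `C[N:8](C)[OH:5]`, a neutral hydroxylamine. O5 carries the former H1 in the new bond, and N8 and O5 have lost their formal charges.

The level is B3LYP-D3(BJ)/def2-SVP in the gas phase, for geometries and harmonic frequencies too; in this class one molecule becomes two; both reaction energies are taken between the separate, relaxed molecules of the two sides, the reactant side's energy being taken off the product side's; 298.15 K, every species an ideal gas at 1 atm; the entropy term means minus the temperature times the entropy of the product side less that of the reactant side, so lost entropy shows as a plus. The electronic reaction energy of this step, 3.2 kcal/mol, becomes -14.3 kcal/mol in free energy: the correction amounts to -17.5 kcal/mol. The entropy term alone comes to -14.5 kcal/mol: two molecules move and turn freely where one did, and what was vibration is now free motion; zero-point energy and thermal enthalpy make up the other -3.0 kcal/mol of the correction. Leaving the class aside and counting all 8,900 computed steps in which one molecule becomes two, none larger than 27 non-hydrogen atoms, the correction has a median of -15.2 kcal/mol, and four in five lie between -17.1 kcal/mol and -13.4 kcal/mol; so the rule by the count of molecules reads, for a step of no known class: its electronic reaction energy less 15.2 kcal/mol, with 1.9 kcal/mol as the margin. That margin comes from the steps counted, most of which lose a small molecule, and does not hold for every class: many steps that split a molecule take off about 18 kcal/mol. Narrowed to this class (86 counted steps) the median correction is -17.2 kcal/mol and four in five fall between -18.5 kcal/mol and -16.3 kcal/mol; this step's own correction lies inside that range. For a further step of the class: take 17.2 kcal/mol off its electronic reaction energy to obtain the one in free energy; margin 1.3 kcal/mol, that range's farthest reach from its median, which covers at least four in five of the counted steps; the two margins come from how far the corrections scatter; the error of the level itself is in neither. Worked on this step, the rule by the count of molecules gives -12.0 kcal/mol; the calculation has -14.3 kcal/mol; the two lie 2.3 kcal/mol apart, outside the count's margin of 1.9 kcal/mol. With the class known, 3.2 kcal/mol less 17.2 kcal/mol comes to -14.0 kcal/mol, which leaves 0.3 kcal/mol to the computed -14.3 kcal/mol, inside the class's margin of 1.3 kcal/mol; on this step the class's rule is the closer of the two.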